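We begin with the groups around the reacting atoms in the drawing: `FC1(F)CC(=[S:7])C1.CC(C)[C:6](=[O:4])[O:2][OH:3]>>FC1(F)CC(=[S:7]=[O:3])C1.CC(C)[C:6]([OH:4])=[O:2]`. The molecule on the left is a four-membered carbon ring with two fluorines on one ring carbon. S7 is doubly bonded to the ring carbon across from those fluorines. In the molecule beside it, C6 carries an isopropyl group, the doubly bonded O4 and the single-bonded O2. O2 is joined to O3, and O3 bears H3.

As drawn, from left to right, this step is an oxidation of a thiocarbonyl compound at sulfur to a sulfine (a thiocarbonyl oxide) by a peracid.

Reading the drawing from left to right, we see two bonds form, S7-O3 and H3-O4, and two break, O3-H3 and O3-O2.

What would one expect from these structures? The forecaster reasoned that S7 would be a strong nucleophile and that the carbonyl next to the peroxide would activate O3, so the barrier should be low. The forecaster pictured O3-O2 breaking at the saddle point while H3 would still sit on O3. The forecaster reasoned that the proton would move only once that peroxide bond was gone. Two stages would then pass through one transition state: oxygen transfer and then proton shift. The forecaster judged the transition state to be central, since the strong driving force would pull it toward the reactants while the large reorganization of bonds would pull the other way.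

Now we take up the path itself, walking from the reactant end. Energies are given in electronic energy at B3LYP-D3(BJ)/def2-SVP in the gas phase and a barrier is counted from the complex of the two partners, unless something else is named. The bond orders are of Wiberg's kind, in the IAO basis. Let us put S7, O3 and H3 on the board: the point at 2% of the stretch of the path in which the bonds change has an electronic energy at B3LYP-D3(BJ)/def2-SVP in the gas phase of 9.0 kcal/mol above the complex of the two partners, with 2.60 Å for S7-O3 (bond order 0.06), 1.78 Å for H3-O4 (0.09), 0.99 Å for O3-H3 (0.75), 1.46 Å for O3-O2 (0.92).

Where does the transition state lie? The transition state comes at 51% of the stretch of the path in which the bonds change. O3 stands in three of the bonds that change. Around it, the point at 51% of the stretch of the path in which the bonds change has an electronic energy at B3LYP-D3(BJ)/def2-SVP in the gas phase of 18.6 kcal/mol above the complex of the two partners, with 2.09 Å for S7-O3 (bond order 0.50), 1.63 Å for H3-O4 (0.16), 1.01 Å for O3-H3 (0.70), 1.88 Å for O3-O2 (0.46).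

How far along are the four changing bonds at this place? The blind forecast that the transition state would be central does not hold: at the transition state the four forming and breaking bonds stand, on average, at 31% of their change in bond order; under 40% counts as early and over 60% as late, so it is early; the per cent of the stretch measures something else, the place on the way. Now we compare the two bonds to H3 with O3-O2: at the transition state, H3-O4 is less advanced than O3-O2, and at the transition state, O3-H3 is less advanced than O3-O2.

How high is this climb? The calculation gives a barrier of 24.3 kcal/mol above the complex of the two partners, in electronic energy at ωB97M-V/def2-TZVP//B3LYP-D3(BJ)/def2-SVP in the gas phase. Beside it we write a barrier of 18.6 kcal/mol above the complex of the two partners, in electronic energy at B3LYP-D3(BJ)/def2-SVP in the gas phase. The blind forecast of 13.0 kcal/mol for the barrier in electronic energy above the complex of the two partners at B3LYP-D3(BJ)/def2-SVP in the gas phase proved 5.6 kcal/mol too low.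

Do the bonds change together or one after the other? The blind forecast that O3-O2 would change before H3-O4 along the path holds: along the path H3-O4 lags behind O3-O2. We can mark each bond on the board in turn. O3-O2 has made half of its change by 49% of the stretch of the path in which the bonds change, and S7-O3 has made half of its change by 60% of that stretch. For the two bonds to H3, H3-O4 has made half of its change by 85% of that stretch, and O3-H3 has made half of its change by 88% of that stretch. Along the path H3-O4 and O3-H3 change together.

As to the shape of the path, the blind forecast that the path would run in two stages does not hold: the path has a single stage.

Further on, the path goes on beyond the point at 51% of the stretch of the path in which the bonds change: the energy there is still 59.6 kcal/mol above the minimum at the product end of the path. For the whole step we have a -41.0 kcal/mol reaction energy between the minima at the two ends of the path, in electronic energy at B3LYP-D3(BJ)/def2-SVP in the gas phase. A basis as small as def2-SVP describes oxidised sulfur poorly. With the geometries unchanged, a better level, ωB97M-V/def2-TZVP, gives this step a reaction energy of -52.4 kcal/mol.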